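`CC(=O)[C:5]([CH:4]=[CH2:8])=[CH2:2].CC(=O)OC[CH:1]=[O:6]`

How high is the barrier of this step, and how does that number differ from one level of theory to the next?

Start with the ring of six reacting atoms at the saddle point: C1, C2, C5, C4, C8 and O6. They come from this reaction: `CC(=O)[C:5]([CH:4]=[CH2:8])=[CH2:2].CC(=O)OC[CH:1]=[O:6]>>CC(=O)OC[C@@H:1]1[CH2:2][C:5](C(C)=O)=[CH:4][CH2:8][O:6]1`. As drawn, from left to right, this step is a hetero-Diels-Alder reaction of a diene with a heterodienophile.

Read the structures slowly. In the first reactant, C2 and C8 are the two ends of the chain C2, C5, C4, C8, and C5 carries the acetyl group. In the second reactant, C1 and O6 are the two atoms of the aldehyde group, and C1 carries the acetoxymethyl group. Two new bonds close the ring of the product: C2-C1 and C8-O6. C5-C4 rises to a double bond. C2-C5 drops to a single bond, C4-C8 drops to a single bond, and C1-O6 drops to a single bond. The transition state is endo, with acetoxymethyl as the reference group.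

The saddle point and the minima on both sides were optimised at B3LYP-D3(BJ)/def2-SVP, and every other level is a single point on those structures. What does each of the other levels do to the barrier of this one saddle point? And what is the barrier at each level?

The setting, unless another is named: electronic energy, B3LYP-D3(BJ)/def2-SVP, the gas phase, with a barrier measured from the separated molecules.

Take the level with another basis set on the same functional first: with B3LYP-D3(BJ)/def2-SVP as the reference, B3LYP-D3(BJ)/6-31G(d)//B3LYP-D3(BJ)/def2-SVP moves the barrier, counted from the separated molecules, by no more than 0.6 kcal/mol, in electronic energy in the gas phase: the two values count as about the same. Now the level with another functional and another basis set: with B3LYP-D3(BJ)/def2-SVP as the reference, ωB97X-D/def2-TZVP//B3LYP-D3(BJ)/def2-SVP gives a barrier, counted from the separated molecules, that is 8.2 kcal/mol higher, in electronic energy in the gas phase.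

With those two shifts in mind, here are the barriers themselves: one set of structures, the saddle point and the minima on both sides as optimised at B3LYP-D3(BJ)/def2-SVP, gives a barrier in electronic energy above the separated molecules in the gas phase of 11.6 kcal/mol at B3LYP-D3(BJ)/def2-SVP, 11.0 kcal/mol at B3LYP-D3(BJ)/6-31G(d) and 19.8 kcal/mol at ωB97X-D/def2-TZVP.

What separates the two sides of the step in energy? For the optimised structures themselves, the calculation has a reaction energy of -35.0 kcal/mol between the separate, relaxed molecules of the two sides, in electronic energy at B3LYP-D3(BJ)/def2-SVP in the gas phase. The single point with the other basis set comes to a reaction energy of -34.7 kcal/mol between the separate, relaxed molecules of the two sides, in electronic energy at B3LYP-D3(BJ)/6-31G(d)//B3LYP-D3(BJ)/def2-SVP in the gas phase. The remaining single point comes to a reaction energy of -33.7 kcal/mol between the separate, relaxed molecules of the two sides, in electronic energy at ωB97X-D/def2-TZVP//B3LYP-D3(BJ)/def2-SVP in the gas phase.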